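Which bonds have to change? I write the step out: `Clc1ccc(-c2ccc[c:5]([N:4]=[N+:3]=[N-:8])[n:2]2)cc1>>Clc1ccc(-c2ccc[c:5]3[n:4][n:3][n:8][n:2]23)cc1`. N2-N8 forms. No bond breaks as drawn. C5-N4 gains double-bond character, N3-N4 goes from double to aromatic as drawn, and N3-N8 gives up bond order. The product has a five-membered ring of C5, N4, N3, N8 and N2, fused to the six-membered ring that carried the azide group. The chlorophenyl group stands on the carbon on the other side of N2, and none of its bonds is on my list.

The step drawn here, read from left to right, is an azide-tetrazole ring closure.

I fix the structures now. The saddle point and the minima on both sides are optimised at B3LYP-D3(BJ)/def2-SVP, in the gas phase. Every other level is a single point on those geometries. I have three questions. How high is the barrier to closing N2-N8? What is the energy of the product against the azide? How far do these two numbers differ from level to level?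

Barriers are counted from the reactant at its lowest located minimum; unless something else is named they are given in electronic energy, in the gas phase, at B3LYP-D3(BJ)/def2-SVP. The geometry's own level gives a 20.8 kcal/mol barrier in electronic energy above the reactant at its lowest located minimum at B3LYP-D3(BJ)/def2-SVP in the gas phase. For the two sides of the step, the calculation has a reaction energy of 3.3 kcal/mol in electronic energy between the separate, relaxed molecules of the two sides at B3LYP-D3(BJ)/def2-SVP in the gas phase.

Now I change the basis set alone. This single point gives a 17.6 kcal/mol barrier in electronic energy above the reactant at its lowest located minimum at B3LYP-D3(BJ)/6-31G(d)//B3LYP-D3(BJ)/def2-SVP in the gas phase. Beside the barrier I put a reaction energy of -0.6 kcal/mol in electronic energy between the separate, relaxed molecules of the two sides at B3LYP-D3(BJ)/6-31G(d)//B3LYP-D3(BJ)/def2-SVP in the gas phase. I note the shift: going from B3LYP-D3(BJ)/def2-SVP to B3LYP-D3(BJ)/6-31G(d)//B3LYP-D3(BJ)/def2-SVP, in electronic energy in the gas phase, lowers the barrier, counted from the reactant at its lowest located minimum, by 3.2 kcal/mol.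

Next I take away the dispersion term and keep that basis set. Here the saddle point stands at an 18.7 kcal/mol barrier in electronic energy above the reactant at its lowest located minimum at B3LYP/6-31G(d)//B3LYP-D3(BJ)/def2-SVP in the gas phase. The two sides come out with a reaction energy of 0.7 kcal/mol in electronic energy between the separate, relaxed molecules of the two sides at B3LYP/6-31G(d)//B3LYP-D3(BJ)/def2-SVP in the gas phase. I write down the shift again: going from B3LYP-D3(BJ)/def2-SVP to B3LYP/6-31G(d)//B3LYP-D3(BJ)/def2-SVP, in electronic energy in the gas phase, lowers the barrier, counted from the reactant at its lowest located minimum, by 2.1 kcal/mol.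

I go back to the basis set of the geometries and change the functional. The calculation now has a 21.1 kcal/mol barrier in electronic energy above the reactant at its lowest located minimum at PBE0-D3(BJ)/def2-SVP//B3LYP-D3(BJ)/def2-SVP in the gas phase. The two sides give a reaction energy of -0.8 kcal/mol in electronic energy between the separate, relaxed molecules of the two sides at PBE0-D3(BJ)/def2-SVP//B3LYP-D3(BJ)/def2-SVP in the gas phase. On to the shift: going from B3LYP-D3(BJ)/def2-SVP to PBE0-D3(BJ)/def2-SVP//B3LYP-D3(BJ)/def2-SVP, in electronic energy in the gas phase, moves the barrier, counted from the reactant at its lowest located minimum, by 0.3 kcal/mol, which counts as about the same.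

One level remains, and it changes functional and basis set both. The saddle point comes out with a 20.8 kcal/mol barrier in electronic energy above the reactant at its lowest located minimum at ωB97X-D/6-311+G(d,p)//B3LYP-D3(BJ)/def2-SVP in the gas phase. For the two sides I get a reaction energy of -1.7 kcal/mol in electronic energy between the separate, relaxed molecules of the two sides at ωB97X-D/6-311+G(d,p)//B3LYP-D3(BJ)/def2-SVP in the gas phase. The last shift completes my list: going from B3LYP-D3(BJ)/def2-SVP to ωB97X-D/6-311+G(d,p)//B3LYP-D3(BJ)/def2-SVP, in electronic energy in the gas phase, moves the barrier, counted from the reactant at its lowest located minimum, by 0.1 kcal/mol, which counts as about the same.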